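In `C/[CH:1]=[CH:9]/[CH:7]=[CH:6]/Cl.c1cncc(C[CH:3]=[O:2])c1>>C[C@H:1]1[CH:9]=[CH:7][C@@H:6](Cl)[O:2][C@@H:3]1Cc1cccnc1` two bonds have to be made, C1-C3 and C6-O2. C3 is the carbonyl carbon of the aldehyde and O2 its oxygen; C3 also bears the methylene group that links it to the pyridine ring. C1 is the diene end that carries the methyl group, and C6 is the end that carries the chlorine. Every pair of atoms bonded at the start stays bonded. C3-O2 drops to a single bond. C1-C9 and C7-C6 each drop to a single bond, and C9-C7 rises to a double bond. The product holds a six-membered ring through C1, C9, C7, C6, O2 and C3.

As drawn, from left to right, this step is a hetero-Diels-Alder reaction of a diene with a heterodienophile.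

At the saddle point the reacting atoms form a ring of six atoms, and the shape of the transition state is exo. That saddle point and the minima on both sides were optimised at B3LYP-D3(BJ)/def2-SVP, in the gas phase. Each other level here, B3LYP-D3(BJ)/def2-TZVP and then PBE0-D3(BJ)/def2-TZVP, is a single point on those same geometries. How high is the barrier at the level of the geometry? How far, and which way, does the number shift at each of the two other levels?

Unless something else is named, an energy here is an electronic energy at B3LYP-D3(BJ)/def2-SVP in the gas phase and a barrier is counted from the separated molecules. With the functional kept and the basis set changed, set against B3LYP-D3(BJ)/def2-SVP, B3LYP-D3(BJ)/def2-TZVP//B3LYP-D3(BJ)/def2-SVP raises the barrier, counted from the separated molecules, by 4.2 kcal/mol; both barriers are in electronic energy in the gas phase. With both functional and basis set changed, set against B3LYP-D3(BJ)/def2-SVP, PBE0-D3(BJ)/def2-TZVP//B3LYP-D3(BJ)/def2-SVP raises the barrier, counted from the separated molecules, by 1.3 kcal/mol; both barriers are in electronic energy in the gas phase. The barriers themselves come next. Level after level on the same structures (the saddle point and the minima on both sides, from B3LYP-D3(BJ)/def2-SVP), the barrier in electronic energy above the separated molecules in the gas phase reads 18.2 kcal/mol at B3LYP-D3(BJ)/def2-SVP, 22.4 kcal/mol at B3LYP-D3(BJ)/def2-TZVP and 19.5 kcal/mol at PBE0-D3(BJ)/def2-TZVP.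

What energy separates the two sides of the step at each of these levels? The calculation arrives at a reaction energy that comes to -31.9 kcal/mol in electronic energy between the separate, relaxed molecules of the two sides at B3LYP-D3(BJ)/def2-SVP in the gas phase. Next comes a reaction energy that comes to -24.8 kcal/mol in electronic energy between the separate, relaxed molecules of the two sides at B3LYP-D3(BJ)/def2-TZVP//B3LYP-D3(BJ)/def2-SVP in the gas phase. The third level gives a reaction energy that comes to -33.6 kcal/mol in electronic energy between the separate, relaxed molecules of the two sides at PBE0-D3(BJ)/def2-TZVP//B3LYP-D3(BJ)/def2-SVP in the gas phase.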